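`C[C:1]#[C:2][C@@H:3](C(F)F)[O:4][S:5]C`

A: The bonds change in a ring of five atoms, C1, C2, C3, O4 and S5, in `C[C:1]#[C:2][C@@H:3](C(F)F)[O:4][S:5]C>>C[C:1](=[C:2]=[CH:3]C(F)F)[S@@:5](C)=[O:4]`.

B: What does the drawing ask of that ring?

A: C1 carries a methyl group and stands at one end of the triple bond. C3 carries the difluoromethyl group and O4. S5 is joined to O4 and carries the other methyl group. C1-S5 forms and C3-O4 breaks. As drawn, C2-C3 rises to a double bond and O4-S5 rises to a double bond. C1-C2 goes from triple to double.

A: The step drawn here, read from left to right, is a [2,3]-sigmatropic rearrangement of a propargylic sulfenate to an allenyl sulfoxide.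

B: Then the open questions. How high is the climb to the saddle point? Does that height stay put from one kind of energy to the next? And from which point on the path is it counted?

A: Unless something else is named, an energy here is an electronic energy at ωB97M-V/def2-TZVP on geometries from B3LYP-D3(BJ)/def2-SVP in the gas phase and a barrier is counted from the reactant at its lowest located minimum. The step faces a barrier that comes to 23.4 kcal/mol in electronic energy above the reactant at its lowest located minimum at ωB97M-V/def2-TZVP//B3LYP-D3(BJ)/def2-SVP in the gas phase.

B: That is the bare electronic energy. What comes next?

A: Next in line stands a barrier that comes to 22.1 kcal/mol in electronic energy with zero-point energy above the reactant at its lowest located minimum at ωB97M-V/def2-TZVP//B3LYP-D3(BJ)/def2-SVP in the gas phase.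

B: And enthalpy?

A: The enthalpy of activation is the difference in enthalpy between the transition state and the reactant, the heat taken up at constant pressure in reaching the saddle point. For this step the calculation has a barrier that comes to 21.7 kcal/mol in enthalpy above the reactant at its lowest located minimum at ωB97M-V/def2-TZVP//B3LYP-D3(BJ)/def2-SVP in the gas phase.

B: What comes after that?

A: The harmonic treatment brings a barrier that comes to 23.5 kcal/mol in free energy (harmonic, 1 atm) above the reactant at its lowest located minimum at ωB97M-V/def2-TZVP//B3LYP-D3(BJ)/def2-SVP in the gas phase.

B: How far does that kind of energy stand from the electronic one?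

A: At B3LYP-D3(BJ)/def2-SVP in the gas phase, free energy (harmonic, 1 atm) in place of electronic energy moves the barrier, counted from the reactant at its lowest located minimum, by 0.1 kcal/mol: the two values count as about the same.

B: What of the low modes?

A: Their separate treatment gives a barrier that comes to 22.7 kcal/mol in free energy (low modes after Grimme, 1 atm) above the reactant at its lowest located minimum at ωB97M-V/def2-TZVP//B3LYP-D3(BJ)/def2-SVP in the gas phase.

B: And the standard state?

A: The harmonic route ends at a barrier that comes to 23.5 kcal/mol in free energy (harmonic, 1 M) above the reactant at its lowest located minimum at ωB97M-V/def2-TZVP//B3LYP-D3(BJ)/def2-SVP in the gas phase. The other route ends at a barrier that comes to 22.7 kcal/mol in free energy (low modes after Grimme, 1 M) above the reactant at its lowest located minimum at ωB97M-V/def2-TZVP//B3LYP-D3(BJ)/def2-SVP in the gas phase.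

B: All of these count from the reactant at its lowest located minimum. The path has a reactant end as well. What is the barrier from there?

A: That minimum is a starting point of its own, and from it the step faces a barrier that comes to 22.3 kcal/mol in electronic energy above the minimum at the reactant end of the path at ωB97M-V/def2-TZVP//B3LYP-D3(BJ)/def2-SVP in the gas phase.

B: Where does the step lead?

A: The step shows a reaction energy of -1.5 kcal/mol in electronic energy between the minima at the two ends of the path at ωB97M-V/def2-TZVP//B3LYP-D3(BJ)/def2-SVP in the gas phase. It also shows a reaction energy of 8.5 kcal/mol in electronic energy between the minima at the two ends of the path at B3LYP-D3(BJ)/def2-SVP in the gas phase.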